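`COC[N:7]=[N+:3]=[N-:1].CC(=O)[C:6](C)=[CH2:2]`

A methoxymethyl group sits on N7 of the azide `COC[N:7]=[N+:3]=[N-:1]`, attached through its methylene carbon, with the ether oxygen one atom further out. N7 is one end of a chain of three nitrogens; N3 in the middle has a formal positive charge, and the terminal N1 has a formal negative charge. The alkene `CC(=O)[C:6](C)=[CH2:2]` has two different ends. C2 is a methylene end with two hydrogens and no other group, while C6 bears a methyl group and an acetyl group, the carbonyl carbon of the acetyl group being attached directly to C6. The two molecules join at both ends of the nitrogen chain. N7-C2 forms between the nitrogen with the methoxymethyl group and the methylene carbon, and N1-C6 forms between the terminal nitrogen and the substituted carbon. C2-C6 drops to a single bond, and N7-N3 drops to a single bond. The product `COC[N:7]1[N:3]=[N:1][C@:6](C)(C(C)=O)[CH2:2]1` contains a new ring of five atoms and carries no formal charges; C2 now bears N7, and C6 now bears N1.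

35 reactions that we have computed ourselves make up a card (the numbers of one class's reactions, counted together) of this reaction's class: each is, as drawn, a 1,3-dipolar cycloaddition of an azide to an alkene; without exception they pair an azide with 1,1-dicyanoethene or a 1,1-disubstituted alkene; the card takes, of each reaction, the path that bonds the substituted carbon of the alkene to the terminal nitrogen of the azide. Energies are electronic energies at ωB97M-V/def2-TZVP//B3LYP-D3(BJ)/def2-SVP in the gas phase; a barrier counts from the separated molecules. The card's barriers have a median of 17.1 kcal/mol; eight of ten lie between 15.1 kcal/mol and 22.0 kcal/mol. As an estimate for a member left out, the median of the others has a mean absolute error of 2.6 kcal/mol; for 51% of the members it lies within two kcal/mol. For this reaction, left out of the count, the card says 17.1 kcal/mol. For this reaction the calculation gives a barrier of 16.0 kcal/mol. The range of eight in ten of the card's barriers has this one inside it. The estimate missed by 1.1 kcal/mol, too high; that is smaller than the card's mean error of 2.6 kcal/mol. At the saddle point, N7-C2: between 1.92 Å and 2.16 Å in eight of ten of the card's reactions, 2.04 Å by the card's estimate, 2.04 Å in the calculation; N1-C6: between 2.17 Å and 2.38 Å in eight of ten of the card's reactions, 2.25 Å by the card's estimate, 2.29 Å in the calculation. Of the two forming bonds, estimate and calculation have the same one as the longer: N1-C6.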